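Which groups sit on or next to the reacting atoms of `N[CH:9]=[CH2:8].O=[C:7](NO)[CH2:6]O>>N[CH:9]([CH2:8][C:7](=O)NO)[CH2:6]O`? An amino group stands on C9, which also carries one hydrogen and is double-bonded to C8, a methylene end with two hydrogens and no other group.

A class means here the same pattern of bonds that form, break or change their order, between the same elements; its members are steps of two public data sets, computed anew.

What does the partner bring to that double bond? In `O=[C:7]([CH2:6]O)NO` the carbon C7 is a carbonyl carbon. Besides its oxygen it bears the nitrogen of a hydroxamic acid group, and that nitrogen carries a hydroxyl group of its own. The fourth atom in play is C6, a methylene carbon joined to C7 and bearing a hydroxyl group. The molecule `C=CN` thus offers two carbons joined by a double bond, and its partner offers two carbons joined by a single bond.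

Which bonds change between these four carbons? C6-C7 breaks. C9-C6 forms, and C8-C7 forms. C9-C8 drops to a single bond. The count is two bonds formed and one broken, and the saddle point holds C6, C7, C8 and C9 in a ring of four atoms.

Does anything else change as drawn? The amino group, the hydroxyl group on C6 and the hydroxamic acid group all come through intact, and no hydrogen changes its place.

What is new in `N[CH:9]([CH2:6]O)[CH2:8][C:7](=O)NO`? Through the new bond C9-C6, the amino-bearing carbon C9 now carries a hydroxymethyl group. Through the new bond C8-C7, the methylene carbon C8 now carries the hydroxamic acid carbonyl.

On geometries from B3LYP-D3(BJ)/def2-SVP throughout: electronic energies in the gas phase, with barriers from the separated molecules.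

This step's barrier is 58.7 kcal/mol at M06-2X/def2-TZVP and 58.2 kcal/mol at ωB97M-V/def2-TZVP: it moves by -0.5 kcal/mol.

Over 189 steps of the class, computed alike, that change has a median of +0.1 kcal/mol; its middle eight tenths run from -1.0 kcal/mol to +1.5 kcal/mol: this step lies inside that span.

The class's median move, +0.1 kcal/mol, is small: what counts on a next step of this class computed alike is the allowance: the barrier at M06-2X/def2-TZVP with the median added came within 1.4 kcal/mol of the barrier at ωB97M-V/def2-TZVP in eight of ten or more of these steps.

For this step the sum is 58.8 kcal/mol and the barrier at ωB97M-V/def2-TZVP 58.2 kcal/mol: 0.6 kcal/mol apart, within the allowance; without the median added the miss is 0.5 kcal/mol; this step is itself among the 189 steps counted.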